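Start with what is drawn. The same nitrone, `[CH2:3]=[N+:2]([O-:5])C1CC1`, meets two terminal alkynes. It has a cyclopropyl group on N2 and a bare methylene end at C3. One alkyne is `C#Cc1ncco1`, the oxazol-2-yl member, and the other is `C#CCC(=O)OC`, the (methoxycarbonyl)methyl member. The reaction of the first is drawn as `C1CC1[N+:2](=[CH2:3])[O-:5].c1coc([C:1]#[CH:6])n1>>c1coc([C:1]2=[CH:6][O:5][N:2](C3CC3)[CH2:3]2)n1`, and the second differs only in the group on C1.

That group sits on an atom that gains a bond. The new bonds are C3-C1 and O5-C6, and they close a five-membered ring. The oxazol-2-yl ring is joined straight to C1. In the other member a methylene stands between C1 and the ester.

The forecaster reasoned that the ester could act on the triple bond only through a weak inductive pull. It expected this alkyne to behave like an ordinary terminal alkyne. The forecaster thought the oxazol-2-yl ring would conjugate with the triple bond and lower its unoccupied orbital. The ring should also ease the bending of the alkyne at the transition state. The forecaster judged that ground-state conjugation would work a little the other way. The forecaster concluded that the oxazol-2-yl member would have the lower barrier, and it guessed how wide the gap would be.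

The level is ωB97M-V/def2-TZVP//B3LYP-D3(BJ)/def2-SVP in the gas phase, the energies are given in electronic energy and a barrier is counted from the separated molecules, unless something else is named. On the order of the two members: the blind forecast that the oxazol-2-yl member would have the lower barrier holds: the barrier in electronic energy above the separated molecules at ωB97M-V/def2-TZVP//B3LYP-D3(BJ)/def2-SVP in the gas phase for the (methoxycarbonyl)methyl member, 12.9 kcal/mol, is higher than that for the oxazol-2-yl member, 10.4 kcal/mol. The blind forecast of 2.5 kcal/mol for the gap by which the oxazol-2-yl member would lie below the other, both barriers taken in electronic energy above the separated molecules at ωB97M-V/def2-TZVP//B3LYP-D3(BJ)/def2-SVP in the gas phase, came out exactly right, which counts as a hit.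

In the calculation, the barrier in electronic energy above the separated molecules at ωB97M-V/def2-TZVP//B3LYP-D3(BJ)/def2-SVP in the gas phase of the oxazol-2-yl member lies 2.5 kcal/mol below that of the (methoxycarbonyl)methyl member. The same two reactions come with a second pair of barriers: the barrier in electronic energy above the separated molecules at B3LYP-D3(BJ)/def2-SVP in the gas phase for the oxazol-2-yl member, 6.5 kcal/mol, is lower than that for the (methoxycarbonyl)methyl member, 7.6 kcal/mol.

Now to the transition states, where the bond orders are of Wiberg's kind, in the IAO basis and the charges are IAO charges, at B3LYP-D3(BJ)/def2-SVP. The group sits on C1. The next bond to ask about is C3-C1, and then its partner O5-C6. For the ring-bearing alkyne, C3-C1 and O5-C6 are about equally far along at the transition state of the oxazol-2-yl member. Across the pair, the synchronicity at the transition state of the oxazol-2-yl member, 0.99, is larger than that at the transition state of the (methoxycarbonyl)methyl member, 0.91. On the position along the path, the transition state is early in both members. The two members are about the same in the mean share of their change in bond order that the two forming bonds have made, the charge on C3 and the charge on O5, all at the transition state.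

Where the step ends comes next: the reaction energy in electronic energy between the separate, relaxed molecules of the two sides at ωB97M-V/def2-TZVP//B3LYP-D3(BJ)/def2-SVP in the gas phase for the oxazol-2-yl member, -57.5 kcal/mol, is lower than that for the (methoxycarbonyl)methyl member, -52.6 kcal/mol.

Back at the transition state, the alkyne carbons remain to be read. At the carbon bearing the group, the charge on C1 at the transition state of the (methoxycarbonyl)methyl member, -0.08 e, is more positive than that at the transition state of the oxazol-2-yl member, -0.13 e. At the terminal carbon, the charge on C6 at the transition state of the oxazol-2-yl member, -0.11 e, is more positive than that at the transition state of the (methoxycarbonyl)methyl member, -0.16 e.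

How does the charge on C6 go with the barrier?

In this pair the lower barrier in electronic energy above the separated molecules at ωB97M-V/def2-TZVP//B3LYP-D3(BJ)/def2-SVP in the gas phase goes with the less negative charge on C6 at the transition state.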